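In `C[N+:5](=[CH2:9])[N-:6]C(=O)C(F)(F)F`, N5 stands between the methylene end C9 and N6; it carries a methyl group and the formal positive charge. N6 carries the formal negative charge and a trifluoroacetyl group. In `FC(F)(F)OC[C:2]#[CH:3]`, the terminal alkyne carbon C3 bears one hydrogen, and the internal carbon C2 bears a methylene group that is bonded to the oxygen of a trifluoromethoxy group. The reaction as drawn is `C[N+:5](=[CH2:9])[N-:6]C(=O)C(F)(F)F.FC(F)(F)OC[C:2]#[CH:3]>>C[N:5]1[CH2:9][C:2](COC(F)(F)F)=[CH:3][N:6]1C(=O)C(F)(F)F`.

As drawn, from left to right, this step is a 1,3-dipolar cycloaddition of an azomethine imine to an alkyne.

Two bonds form, C9-C2 and N6-C3. C9-N5 drops to a single bond, and C2-C3 is drawn triple on the left and double on the right. The product holds a five-membered ring.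

From these structures the forecaster reasoned that the trifluoroacetyl group would draw charge from the dipole and spread its negative end into the carbonyl. That delocalisation should stabilise the reactant and should make the dipole less reactive, and the barrier should go up with it. The forecaster judged the alkyne to be essentially unactivated. It expected the substituent on C2 to withdraw only mildly and not to lower the barrier much. For the energy of the whole step, the forecaster reasoned that two pi bonds would be traded for two new sigma bonds. The forecaster expected the lost delocalisation of the dipole to temper that gain, and it still expected a negative balance.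

For the energies that follow, unless the sentence names something else, read every energy as electronic energy at ωB97M-V/def2-TZVP on geometries from B3LYP-D3(BJ)/def2-SVP in the gas phase and every barrier as measured from the separated molecules. The calculation finds a barrier that comes to 9.6 kcal/mol above the separated molecules, in electronic energy at ωB97M-V/def2-TZVP//B3LYP-D3(BJ)/def2-SVP in the gas phase. The blind forecast of 17.0 kcal/mol for the barrier in electronic energy above the separated molecules at ωB97M-V/def2-TZVP//B3LYP-D3(BJ)/def2-SVP in the gas phase turned out 7.4 kcal/mol too high.

This electronic barrier is the starting point for the other kinds of energy. Zero-point energy is the vibrational energy that a molecule keeps even in its lowest vibrational state. With that term included, the saddle point comes with a barrier that comes to 10.6 kcal/mol above the separated molecules, in electronic energy with zero-point energy at ωB97M-V/def2-TZVP//B3LYP-D3(BJ)/def2-SVP in the gas phase. Enthalpy brings a barrier that comes to 10.2 kcal/mol above the separated molecules, in enthalpy at ωB97M-V/def2-TZVP//B3LYP-D3(BJ)/def2-SVP in the gas phase. At B3LYP-D3(BJ)/def2-SVP in the gas phase, enthalpy in place of electronic energy moves the barrier, counted from the separated molecules, by 0.6 kcal/mol: the two values count as about the same.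

Passing to free energy, the calculation has a barrier that comes to 23.9 kcal/mol above the separated molecules, in free energy (harmonic, 1 atm) at ωB97M-V/def2-TZVP//B3LYP-D3(BJ)/def2-SVP in the gas phase. At B3LYP-D3(BJ)/def2-SVP in the gas phase, free energy (harmonic, 1 atm) in place of electronic energy raises the barrier, counted from the separated molecules, by 14.3 kcal/mol. A separate treatment of the low modes yields a barrier that comes to 24.9 kcal/mol above the separated molecules, in free energy (low modes after Grimme, 1 atm) at ωB97M-V/def2-TZVP//B3LYP-D3(BJ)/def2-SVP in the gas phase. The other standard state brings a barrier that comes to 22.0 kcal/mol above the separated molecules, in free energy (harmonic, 1 M) at ωB97M-V/def2-TZVP//B3LYP-D3(BJ)/def2-SVP in the gas phase. With both the low modes and the standard state treated in this way, the result is a barrier that comes to 23.0 kcal/mol above the separated molecules, in free energy (low modes after Grimme, 1 M) at ωB97M-V/def2-TZVP//B3LYP-D3(BJ)/def2-SVP in the gas phase.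

The step ends with a reaction energy of -57.4 kcal/mol between the minima at the two ends of the path, in electronic energy at ωB97M-V/def2-TZVP//B3LYP-D3(BJ)/def2-SVP in the gas phase. Its counterpart is a reaction energy of -57.0 kcal/mol between the minima at the two ends of the path, in electronic energy at B3LYP-D3(BJ)/def2-SVP in the gas phase. The separated molecules show a reaction energy of -61.6 kcal/mol between the separate, relaxed molecules of the two sides, in electronic energy at ωB97M-V/def2-TZVP//B3LYP-D3(BJ)/def2-SVP in the gas phase. The blind forecast of -42.0 kcal/mol for the reaction energy in electronic energy between the separate, relaxed molecules of the two sides at ωB97M-V/def2-TZVP//B3LYP-D3(BJ)/def2-SVP in the gas phase turned out 19.6 kcal/mol too high.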